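How do I read the step `[H]/[N:4]=[C:9](\C=O)C[C:1](=C)[CH2:2][OH:8]>>[O:8]=[CH2:2].C=[C:1]1C[C:9]1(C=O)[NH2:4]`, and how much does its barrier depend on the kind of calculation used?

Let us begin with what the reactant `[H]/[N:4]=[C:9](\C=O)C[C:1](=C)[CH2:2][OH:8]` shows as drawn. It is an open chain with a functional group at each end. At one end sits C9, an imine carbon: it has a double bond to N4, a formyl group, and a methylene link to C1. N4 carries one hydrogen, which stays on it through the step. At the other end sits C2, a methylene carbon that bears the hydroxyl group, with O8 as its oxygen and H8 as its hydrogen. Between these ends stands C1, an alkene carbon with a double bond to a terminal methylene group; it is bonded to C2 and to the methylene link.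

A class means here the same pattern of bonds that form, break or change their order, between the same elements; its members are steps of two public data sets, computed anew.

Now take the bonds that change, one by one. C9-C1 forms, and it joins the two carbons that the methylene link already connects. C2-C1 breaks, and C2 leaves the chain. O8-H8 breaks and N4-H8 forms, so H8 passes from oxygen to nitrogen. C2-O8 rises to a double bond. C9-N4 drops to a single bond. The terminal methylene group on C1, the formyl group on C9 and the methylene link keep their bonds as drawn. At the saddle point the reacting atoms form a ring of six atoms: C9, C1, C2, O8, H8 and N4, in turn around the ring. The step gives two molecules. One is `[CH2:2]=[O:8]`, formaldehyde, built from C2 and O8. The other is `C=[C:1]1C[C:9]1([NH2:4])C=O`, in which a three-membered carbon ring is new, and C9 now bears an amino group beside its formyl group.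

The geometries come from B3LYP-D3(BJ)/def2-SVP; the barriers, electronic energies in the gas phase, count from the minimum at the reactant end of the path. From M06-2X/def2-TZVP to ωB97M-V/def2-TZVP this step's barrier goes from 72.0 kcal/mol to 73.0 kcal/mol: by +1.0 kcal/mol. Of its class 31 steps are computed alike: for them that move has a median of -0.4 kcal/mol, and eight of ten lie between -1.3 kcal/mol and +0.8 kcal/mol: this step lies over the upper end of that span. A small median move, -0.4 kcal/mol: what counts on a next step of this class computed alike is the allowance, 1.2 kcal/mol around the barrier at M06-2X/def2-TZVP with the median added: it held in eight of ten or more of these steps. This step's own sum, 71.6 kcal/mol, misses its barrier at ωB97M-V/def2-TZVP by 1.4 kcal/mol: more than the allowance; without the median added the miss is 1.0 kcal/mol; this step is itself among the 31 steps counted.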